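`CC(C)/[CH:4]=[S+:3]/[O-:5].C[C:1]#[C:7]c1ncco1`

How far along its path does the saddle point of this sulfine and alkyne step lie, and where does that stand among steps of its kind?

The ring of atoms in which the bonds change has five members at the saddle point, C4, S3, O5, C7 and C1, and to see where they come from, start with the reaction as drawn: `CC(C)/[CH:4]=[S+:3]/[O-:5].C[C:1]#[C:7]c1ncco1>>CC(C)[C@@H:4]1[S:3][O:5][C:7](c2ncco2)=[C:1]1C`.

Take the two molecules one at a time. The sulfine is `CC(C)/[CH:4]=[S+:3]/[O-:5]`. Its carbon C4 is doubly bonded to S3, and S3 carries O5. As drawn, S3 bears a formal plus charge and O5 a formal minus charge. The alkyne is `C[C:1]#[C:7]c1ncco1`, and C1 and C7 are the two ends of its triple bond.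

As drawn, from left to right, this step is a 1,3-dipolar cycloaddition of a sulfine (a thiocarbonyl oxide) to an alkyne.

Now follow the atoms around, one bond at a time. Two bonds form. C4-C1 joins the carbon end of the sulfine to one alkyne carbon, and O5-C7 joins the oxygen end of the sulfine to the other alkyne carbon. C4-S3 drops to a single bond. C1-C7 drops from a triple bond to a double bond. The product is `C[C:1]1=[C:7](c2ncco2)[O:5][S:3][C@H:4]1C(C)C`. It carries a ring in which C4 is bonded to S3, S3 to O5, O5 to C7, C7 to C1, and C1 back to C4. The formal charges on S3 and O5 are gone there.

Next, look at what sits on those atoms. C4 bears one hydrogen and an isopropyl group. Both stay on C4 in the product, where C4 is a stereocentre, drawn as a single configuration. S3 and O5 carry no substituents. C1 bears a methyl group. C7 bears an oxazole, attached through the ring carbon that lies between the oxazole's nitrogen and its oxygen. The oxazole is a ring of five atoms: three carbons, one nitrogen and one oxygen. Its bonds stay as drawn on both sides of the reaction. The two ends of the alkyne therefore carry different groups: O5 goes to the carbon with the oxazole, and C4 goes to the carbon with the methyl group. In the product, C7 and C1 keep these groups across their double bond.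

How far a bond has come means the share that it has made of its change in Wiberg bond order between the path's two ends; energies are electronic, at B3LYP-D3(BJ)/def2-SVP, in the gas phase, counted from the complex of the two partners.

The step has a barrier of 20.6 kcal/mol and a reaction energy of -56.7 kcal/mol.

At the saddle point C4-C1 measures 2.15 Å (bond order 0.39) and O5-C7 measures 2.29 Å (bond order 0.23).

30%: so far, on the mean, the two forming bonds have come at the saddle point; over 405 steps of the class, computed alike, the median is 30%, and the middle eight tenths run from 28% to 31%: this step lies at that median.

Cut in two at their median reaction energy, -57.5 kcal/mol, these steps part so: the more downhill half has its saddle points at a median of 29%, the other half at 30%: in this class the two halves do not part clearly; this step is of the less downhill half.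

Its class beside two others computed alike, in the order of their median reaction energies; each gives that median and the median of how far the bonds have come at the saddle points: this step's class, 405 steps: -57.5 kcal/mol, 30%; a Wolff rearrangement, 90 steps: -23.2 kcal/mol, 40%; a [2+2] cycloreversion of a cyclobutanone to a ketene and an alkene, 32 steps: +22.7 kcal/mol, 52%. The def2-SVP basis is too small for the bonds of oxidised sulfur. With the geometries unchanged, a better level, ωB97M-V/def2-TZVP, gives this step a barrier of 28.5 kcal/mol and a reaction energy of -47.7 kcal/mol. At ωB97M-V/def2-TZVP the median reaction energy for this step's class would be about -50 kcal/mol in place of -57.5 kcal/mol. At ωB97M-V/def2-TZVP the median reaction energy for the Wolff rearrangement would be about -33 kcal/mol in place of -23.2 kcal/mol.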